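Three bonds are at stake in `CO[B-:1](OC)([N:4](C)[Cl:7])[C:3](C)(C)C>>CO[B:1](OC)[N:4](C)[C:3](C)(C)C.[Cl-:7]`: C3-N4 forms, C3-B1 breaks and N4-Cl7 breaks.

What do the two ends look like? In the reactant, B1 carries two methoxy groups, C3 and N4, and it bears the formal negative charge. C3 bears three methyl groups. N4 bears one methyl group and Cl7. In the product, B1 has three neighbours, the two methoxy oxygens and N4, and no formal charge. N4 now bears C3 and its methyl group, and Cl7 stands alone as chloride.

The step drawn here, read from left to right, is a shift of carbon from boron to nitrogen with loss of chloride.

Two matters are open. How high is the saddle point between these two ends? And what number does that height take in each kind of energy, given that one and the same saddle point can be quoted in several ways?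

Energies are given in electronic energy at ωB97M-V/def2-TZVP//B3LYP-D3(BJ)/ma-def2-SVP (with p functions on hydrogen) in a conductor-like polarizable continuum model of tetrahydrofuran and a barrier is counted from the reactant at its lowest located minimum, unless something else is named; the geometries were optimised in that medium too.

The bare electronic energy comes first. The calculation finds a 16.0 kcal/mol barrier at ωB97M-V/def2-TZVP//B3LYP-D3(BJ)/ma-def2-SVP (with p functions on hydrogen) in a conductor-like polarizable continuum model of tetrahydrofuran, in electronic energy, above the reactant at its lowest located minimum for this saddle point.

What does the motion of the nuclei add? With zero-point energy included, the saddle point carries a 15.3 kcal/mol barrier at ωB97M-V/def2-TZVP//B3LYP-D3(BJ)/ma-def2-SVP (with p functions on hydrogen) in a conductor-like polarizable continuum model of tetrahydrofuran, in electronic energy with zero-point energy, above the reactant at its lowest located minimum. Enthalpy is the next kind of energy, and there the step has a 15.3 kcal/mol barrier at ωB97M-V/def2-TZVP//B3LYP-D3(BJ)/ma-def2-SVP (with p functions on hydrogen) in a conductor-like polarizable continuum model of tetrahydrofuran, in enthalpy, above the reactant at its lowest located minimum.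

With every vibration treated as harmonic, the same saddle point carries a 14.8 kcal/mol barrier at ωB97M-V/def2-TZVP//B3LYP-D3(BJ)/ma-def2-SVP (with p functions on hydrogen) in a conductor-like polarizable continuum model of tetrahydrofuran, in free energy (harmonic, 1 atm), above the reactant at its lowest located minimum.

How are the soft vibrations handled? The treatment of low modes after Grimme gives each vibration an entropy between that of a harmonic oscillator and that of a free rotor, the closer to the rotor the softer the vibration, while zero-point energy and enthalpy stay harmonic. Under that treatment the step has a 15.1 kcal/mol barrier at ωB97M-V/def2-TZVP//B3LYP-D3(BJ)/ma-def2-SVP (with p functions on hydrogen) in a conductor-like polarizable continuum model of tetrahydrofuran, in free energy (low modes after Grimme, 1 atm), above the reactant at its lowest located minimum.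

The standard state comes last. What does the molar standard state give for this saddle point? Harmonic vibrations give a 14.8 kcal/mol barrier at ωB97M-V/def2-TZVP//B3LYP-D3(BJ)/ma-def2-SVP (with p functions on hydrogen) in a conductor-like polarizable continuum model of tetrahydrofuran, in free energy (harmonic, 1 M), above the reactant at its lowest located minimum. Low modes after Grimme give a 15.1 kcal/mol barrier at ωB97M-V/def2-TZVP//B3LYP-D3(BJ)/ma-def2-SVP (with p functions on hydrogen) in a conductor-like polarizable continuum model of tetrahydrofuran, in free energy (low modes after Grimme, 1 M), above the reactant at its lowest located minimum.

Where does the step lead? The path ends at the neutral boron compound and the chloride ion.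

The calculation gives a -77.9 kcal/mol reaction energy at B3LYP-D3(BJ)/ma-def2-SVP (with p functions on hydrogen) in a conductor-like polarizable continuum model of tetrahydrofuran, in electronic energy, between the minima at the two ends of the path.

The step has a -70.3 kcal/mol reaction energy at ωB97M-V/def2-TZVP//B3LYP-D3(BJ)/ma-def2-SVP (with p functions on hydrogen) in a conductor-like polarizable continuum model of tetrahydrofuran, in electronic energy, between the minima at the two ends of the path.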